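`N#Cc1cccc([C:6]#[N+:9][O-:2])c1.C[C:5]#[CH:7]`

The ring of atoms in which the bonds change holds five members, C6, N9, O2, C7 and C5, in the reaction `N#Cc1cccc([C:6]#[N+:9][O-:2])c1.C[C:5]#[CH:7]>>C[c:5]1[c:6](-c2cccc(C#N)c2)[n:9][o:2][cH:7]1`. Three of them belong to an aryl nitrile oxide, in which C6 is triply bonded to N9 and N9 singly bonded to O2. N9 carries a formal positive charge and O2 a formal negative charge. C6 bears a benzene ring, and that ring carries a cyano group meta to C6. The other two belong to propyne, a terminal alkyne, whose triple bond joins C5 to C7. C5 bears a methyl group and C7 a hydrogen. The two molecules join at both ends of the nitrile oxide: C6-C5 forms between its carbon end and the methyl-bearing alkyne carbon, and O2-C7 forms between its oxygen end and the alkyne carbon that bears the hydrogen. In the drawn structures, no bond breaks outright; C6-N9 drops to a double bond, and C5-C7 drops to a double bond. The product is an isoxazole, a new ring of five atoms in which N9 and O2 carry no formal charge.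

This reaction's class has a card (the numbers of one class's reactions, counted together), which rests on 47 reactions of our own computing; each is, as drawn, a 1,3-dipolar cycloaddition of a nitrile oxide to an alkyne; these reactions all pair a nitrile oxide with a terminal alkyne; for each the path counted is the one that bonds the substituted carbon of the alkyne to the carbon end of the dipole. All energies here are electronic, at ωB97M-V/def2-TZVP//B3LYP-D3(BJ)/def2-SVP in the gas phase, and a barrier is measured from the separated molecules. The card's median barrier is 14.2 kcal/mol, and eight of ten of its barriers lie between 10.7 kcal/mol and 16.7 kcal/mol. With each member left out in turn, the median of the others misses its barrier by 1.9 kcal/mol on the mean and comes within two kcal/mol for 66% of them. The card's estimate for this reaction, made without it, comes to 14.2 kcal/mol. This reaction's own calculation finds a barrier of 16.7 kcal/mol. Held against the range that eight in ten of the card's barriers fill, this barrier lies at its upper edge, within 0.1 kcal/mol of that end. The estimate came out 2.5 kcal/mol too low, a miss larger than the card's mean error of 1.9 kcal/mol. At the saddle point, in eight of ten of the card's reactions C6-C5 measures between 2.20 Å and 2.29 Å; the card's estimate is 2.25 Å, the calculated length 2.25 Å; in eight of ten of the card's reactions O2-C7 measures between 2.26 Å and 2.39 Å; the card's estimate is 2.33 Å, the calculated length 2.27 Å.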